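Let's start with what you can read off the drawing: `N#C[C:2]#[N+:3][N-:6]c1ccccc1.c1coc([C:4]#[N:7])n1>>N#C[c:2]1[n:3][n:6](-c2ccccc2)[c:4](-c2ncco2)[n:7]1`. On the left, C2 carries a cyano group and is joined by a triple bond to N3, which bears the formal plus charge. N6 bears the formal minus charge and carries a phenyl ring. In the partner, C4 and N7 form a cyano group, and C4 sits on the oxazole ring, at the carbon between the ring oxygen and the ring nitrogen. Which bonds must form? C2-N7 and N6-C4. The product holds a five-membered ring with three nitrogen atoms, and it keeps the phenyl, cyano and oxazole groups.

The step drawn here, read from left to right, is a 1,3-dipolar cycloaddition of a nitrile imine to a cyano group.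

Now, when somebody quotes you "the barrier" of this step, which number do they mean? How far does that number move with the kind of energy? And how far does it move with the level, on the very same geometries?

Here the level is ωB97M-V/def2-TZVP//B3LYP-D3(BJ)/def2-SVP in the gas phase, energies are told in electronic energy and a barrier is measured from the separated molecules, save where something else is named. For this saddle point, the calculation gives a barrier of 5.3 kcal/mol in electronic energy above the separated molecules at ωB97M-V/def2-TZVP//B3LYP-D3(BJ)/def2-SVP in the gas phase.

Let's go through the kinds of energy one at a time. Zero-point energy is the energy that a molecule's vibrations keep even in their lowest state. Counted with it, the step has a barrier of 5.3 kcal/mol in electronic energy with zero-point energy above the separated molecules at ωB97M-V/def2-TZVP//B3LYP-D3(BJ)/def2-SVP in the gas phase. What about enthalpy? Here you find a barrier of 5.3 kcal/mol in enthalpy above the separated molecules at ωB97M-V/def2-TZVP//B3LYP-D3(BJ)/def2-SVP in the gas phase.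

And free energy? The step now shows a barrier of 17.5 kcal/mol in free energy (harmonic, 1 atm) above the separated molecules at ωB97M-V/def2-TZVP//B3LYP-D3(BJ)/def2-SVP in the gas phase. What does the treatment of the low modes do? It brings a barrier of 18.9 kcal/mol in free energy (low modes after Grimme, 1 atm) above the separated molecules at ωB97M-V/def2-TZVP//B3LYP-D3(BJ)/def2-SVP in the gas phase. Now change the standard state. The harmonic treatment gives a barrier of 15.6 kcal/mol in free energy (harmonic, 1 M) above the separated molecules at ωB97M-V/def2-TZVP//B3LYP-D3(BJ)/def2-SVP in the gas phase. The treatment of the low modes gives a barrier of 17.0 kcal/mol in free energy (low modes after Grimme, 1 M) above the separated molecules at ωB97M-V/def2-TZVP//B3LYP-D3(BJ)/def2-SVP in the gas phase.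

Next, keep the geometries and change the level. The barrier in electronic energy above the separated molecules in the gas phase, always with the saddle point and the minima on both sides as optimised at B3LYP-D3(BJ)/def2-SVP, comes to 3.8 kcal/mol at B3LYP-D3(BJ)/def2-SVP, 2.3 kcal/mol at B3LYP-D3(BJ)/6-31G(d), 7.5 kcal/mol at M06-2X/6-311+G(d,p), 8.1 kcal/mol at ωB97X-D/def2-TZVP and 5.3 kcal/mol at ωB97M-V/def2-TZVP.

How does each compare with the level of the geometry itself? Take them in turn. Set against B3LYP-D3(BJ)/def2-SVP, B3LYP-D3(BJ)/6-31G(d)//B3LYP-D3(BJ)/def2-SVP lowers the barrier, counted from the separated molecules, by 1.5 kcal/mol; both barriers are in electronic energy in the gas phase. Next, set against B3LYP-D3(BJ)/def2-SVP, M06-2X/6-311+G(d,p)//B3LYP-D3(BJ)/def2-SVP raises the barrier, counted from the separated molecules, by 3.7 kcal/mol; both barriers are in electronic energy in the gas phase. Then, set against B3LYP-D3(BJ)/def2-SVP, ωB97X-D/def2-TZVP//B3LYP-D3(BJ)/def2-SVP raises the barrier, counted from the separated molecules, by 4.3 kcal/mol; both barriers are in electronic energy in the gas phase.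

And where does the step lead? The calculation finds a reaction energy that comes to -80.3 kcal/mol in electronic energy between the minima at the two ends of the path at ωB97M-V/def2-TZVP//B3LYP-D3(BJ)/def2-SVP in the gas phase. The step also shows a reaction energy that comes to -69.6 kcal/mol in electronic energy between the minima at the two ends of the path at B3LYP-D3(BJ)/def2-SVP in the gas phase.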